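How high is the barrier of the step `COC[N:8]=[N+:6]=[N-:9].CC[CH:1]=[C:2](C)C>>CC[C@H:1]1[N:8](COC)[N:6]=[N:9][C:2]1(C)C`, and on what does the quoted number depend?

Two bonds have to be made, N8-C1 and N9-C2, and none of the drawn sigma bonds has to be broken. N8 is the azide nitrogen that carries the methoxymethyl group, and N9 is the terminal nitrogen at the other end of the azide. On the alkene, C1 bears the ethyl group and one hydrogen, while C2 bears two methyl groups. In the drawing, C1-C2 drops to a single bond and N8-N6 drops to a single bond. The product `CC[C@H]1N(COC)N=NC1(C)C` contains a ring of five atoms. The step drawn here, read from left to right, is a 1,3-dipolar cycloaddition of an azide to an alkene.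

Three questions are open. How high does the saddle point lie? From which starting point is that height counted? What do other levels give on the same geometries?

Unless something else is named, an energy here is an electronic energy at ωB97M-V/def2-TZVP on geometries from B3LYP-D3(BJ)/def2-SVP in the gas phase and a barrier is counted from the separated molecules. For the height of the saddle point, the calculation gives a barrier that comes to 20.8 kcal/mol above the separated molecules, in electronic energy at ωB97M-V/def2-TZVP//B3LYP-D3(BJ)/def2-SVP in the gas phase.

The two partners also form a complex, and this minimum at the reactant end of the path is a starting point of its own. The same saddle point then carries a barrier that comes to 24.8 kcal/mol above the complex of the two partners, in electronic energy at ωB97M-V/def2-TZVP//B3LYP-D3(BJ)/def2-SVP in the gas phase. The two starting points can also be compared on the level used for the geometries. Counted from the complex of the two partners the barrier in electronic energy at B3LYP-D3(BJ)/def2-SVP in the gas phase is 5.5 kcal/mol higher than counted from the separated molecules. The depth of the complex is no sharp number here: in a double-zeta basis close partners borrow each other's basis functions, and that lowers both the complex and the transition state by a few kcal/mol against the separated molecules.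

The next matter is the level of theory, with every structure left untouched. With the saddle point and the minima on both sides kept as optimised at B3LYP-D3(BJ)/def2-SVP, the barrier in electronic energy above the separated molecules in the gas phase comes to 14.5 kcal/mol at B3LYP-D3(BJ)/def2-SVP, 19.6 kcal/mol at M06-2X/6-311+G(d,p), 23.6 kcal/mol at M06-2X/def2-TZVP, 18.4 kcal/mol at ωB97X-D/def2-SVP and 20.8 kcal/mol at ωB97M-V/def2-TZVP. Each of the other levels can then be set against the level of the geometries. With B3LYP-D3(BJ)/def2-SVP as the reference, M06-2X/6-311+G(d,p)//B3LYP-D3(BJ)/def2-SVP gives a barrier, counted from the separated molecules, that is 5.1 kcal/mol higher, in electronic energy in the gas phase. In the same way, with B3LYP-D3(BJ)/def2-SVP as the reference, M06-2X/def2-TZVP//B3LYP-D3(BJ)/def2-SVP gives a barrier, counted from the separated molecules, that is 9.1 kcal/mol higher, in electronic energy in the gas phase. The third comparison runs alike: with B3LYP-D3(BJ)/def2-SVP as the reference, ωB97X-D/def2-SVP//B3LYP-D3(BJ)/def2-SVP gives a barrier, counted from the separated molecules, that is 3.9 kcal/mol higher, in electronic energy in the gas phase.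

Where does the step lead, once both new bonds stand in the ring? The path ends with a -26.5 kcal/mol reaction energy between the minima at the two ends of the path, in electronic energy at ωB97M-V/def2-TZVP//B3LYP-D3(BJ)/def2-SVP in the gas phase. The calculation also gives a -21.4 kcal/mol reaction energy between the minima at the two ends of the path, in electronic energy at B3LYP-D3(BJ)/def2-SVP in the gas phase.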